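What does the correction do to the barrier of this step, and what margin do I keep for a further step of its kind?

Start with the drawing, `N=[C:2](N)[NH2:4].C/[CH:8]=[N:9]\O>>[H]/N=[C:2](\N)[N:9](O)[C@H:8](C)[NH2:4]`, and with what sits on the reacting atoms. C2 is the carbon of guanidine: it bears the amino nitrogen N4, a second amino group and a double bond to an imine nitrogen. C8 is the imine carbon of acetaldehyde oxime: it bears a methyl group and one hydrogen, and N9, at the other end of its double bond, bears a hydroxyl group. This step is classed by the bonds that change in it: two carbon-nitrogen bonds form, a carbon-nitrogen bond breaks and a carbon-nitrogen double bond becomes a single bond; the other members are steps that start from two molecules, taken from a public data set and computed anew, that share this pattern. Membership goes by the changing bonds and by which of them share an atom, not by what else the molecules bear; the largest member has 10 non-hydrogen atoms.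

Both partners are neutral as drawn. Now take the changes by their labels. N4 is bonded to C2 in guanidine and to C8 in the product, so C2-N4 breaks and C8-N4 forms. N9 has C8 as its only carbon in the oxime and is bonded to both C8 and C2 in the product, so N9-C2 forms, and C8-N9 drops to a single bond. At the saddle point, C2, N4, C8 and N9 form a ring of four atoms. In the product, `[H]/N=[C:2](\N)[N:9](O)[C@H:8](C)[NH2:4]`, N9 now bears C2, C8 and its hydroxyl group. C8 now bears N4, N9, the methyl group and a hydrogen, and it is a stereocentre as drawn. C2 bears N9 in place of N4.

One level throughout, B3LYP-D3(BJ)/def2-SVP, geometries and harmonic frequencies included; 298.15 K, ideal gases at 1 atm each; in this class two molecules meet at the saddle point; each barrier is taken from the separated molecules. Three terms lead from the electronic barrier to the free energy of activation: zero-point energy, thermal enthalpy, and minus the temperature times the entropy, each as a change. For this step the calculation gives 51.6 kcal/mol in electronic energy and 65.5 kcal/mol in free energy: its correction is +13.9 kcal/mol. +14.3 kcal/mol is the entropy term by itself: where two molecules moved and turned freely, one unit does so at the saddle point, and the rest has become vibration. +13.9 kcal/mol is the median correction over 102 of the class's steps, and +12.0 kcal/mol to +15.1 kcal/mol holds four in five of them; the step told here lies inside that range. A margin of 1.9 kcal/mol around the electronic barrier plus 13.9 kcal/mol took in at least four in five of these steps: keep it for a further step. Here: 65.5 kcal/mol by the sum, 65.5 kcal/mol by the calculation: 0.0 kcal/mol apart, inside the margin.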